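`C[CH:6]=[N+:3]=[N-:1].CC(=O)[C:8]1=[CH:5]C(=O)C=CC1=O`

Note to self, for the next read-through. The ring of atoms where the bonds change: at the saddle point the reacting atoms form a ring of five, C6, N3 and N1 from the diazo molecule, C8 and C5 from the quinone. The step as drawn, left to right: `C[CH:6]=[N+:3]=[N-:1].CC(=O)[C:8]1=[CH:5]C(=O)C=CC1=O>>CC(=O)[C@:8]12C(=O)C=CC(=O)[C@H:5]1[C@H:6](C)[N:3]=[N:1]2`. As drawn, from left to right, this step is a 1,3-dipolar cycloaddition of a diazo compound to an alkene.

On the left stand two molecules. The small one is diazoethane. C6 carries a methyl group and one hydrogen and is doubly bonded to N3. N3 bears the formal plus charge and is doubly bonded in turn to N1, the terminal nitrogen, which bears the formal minus charge and has no substituent. The other molecule is an acetyl benzoquinone: a six-membered carbon ring with two ring carbonyl groups and two ring double bonds. C8 and C5 are the two ends of one of those double bonds. C8 carries the acetyl group and is bonded to a ring carbonyl carbon. C5 carries one hydrogen and is bonded to the other ring carbonyl carbon. Each of the two alkene carbons has a ring carbonyl right next to it, and C8 has the acetyl carbonyl next to it as well. The other ring double bond, between two unlabelled carbons that each carry a hydrogen, is drawn unchanged on the right.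

Now the bond changes, read off the two drawings. C6-C5 forms, joining the diazo carbon to the ring carbon with the hydrogen. N1-C8 forms, joining the terminal nitrogen to the ring carbon with the acetyl group. Nothing breaks as drawn. C5-C8 drops to a single bond. C6-N3 drops to a single bond. N3-N1 is drawn double on both sides, and the formal charges on N3 and N1 are gone on the right.

On the right, C8, C5, C6, N3 and N1 make up a new ring, which shares C5-C8 with the old carbon ring. C8 now has four neighbours: the acetyl carbon, a ring carbonyl carbon, C5 and N1. C5 keeps its hydrogen, and C6 keeps its methyl group and its hydrogen. The drawing marks C8, C5 and C6 as stereocentres.

Counted from the complex of the two partners, the energies are electronic, at B3LYP-D3(BJ)/def2-SVP in the gas phase; how far a bond has come is measured by the share made of its change in Wiberg bond order from end to end of the path. 4.7 kcal/mol is the barrier, -19.1 kcal/mol the reaction energy. The saddle point in numbers: C6-C5 2.10 Å (bond order 0.42) and N1-C8 2.50 Å (bond order 0.17). The 657 steps of its class, computed alike, have a median of 34% for how far the two forming bonds have come at the saddle point, and eight of ten lie between 27% and 39%; here it is 28% on the mean: this step lies at the lower edge of that span, within a point of its end. Halved at the median of their reaction energies, -23.3 kcal/mol, these steps show a median of 32% at the saddle points of the more downhill half and of 37% in the other half: in this class the bonds have come less far at the saddle points of the more downhill steps; this step is of the less downhill half. Three classes computed alike, in the order of their median reaction energies, each with that median and with the median of how far the bonds have come at its saddle points: a 1,3-dipolar cycloaddition of a nitrile sulfide to an alkyne, 205 steps: -75.4 kcal/mol, 18%; this step's class, 657 steps: -23.3 kcal/mol, 34%; a Cope rearrangement, 509 steps: -2.0 kcal/mol, 49%. On a next step of this step's class allow for 7 points to either side of the class's median: eight of ten or more of its steps lie within that; less far the more downhill that next step is. For steps of this kind the more reliable ωB97M-V/def2-TZVP puts the reaction energy about 8 kcal/mol lower than B3LYP-D3(BJ)/def2-SVP does, which would make it about -27 kcal/mol for this step. At ωB97M-V/def2-TZVP the median reaction energy for this step's class would be about -31 kcal/mol in place of -23.3 kcal/mol. At ωB97M-V/def2-TZVP the median reaction energy for the 1,3-dipolar cycloaddition of a nitrile sulfide to an alkyne would be about -83 kcal/mol in place of -75.4 kcal/mol.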